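In `C[C:5](=[O:2])[CH:1]=[C:7]=[O:10].C[Si](C)(C)[C:3]#[CH:8]>>C[Si](C)(C)[c:3]1[o:2][c:5](C)[cH:1][c:7](=[O:10])[cH:8]1` the bonds that have to be made are O2-C3 and C7-C8, and no atom is lost from either molecule. As drawn, from left to right, this step is a [4+2] cycloaddition of an alpha-oxoketene with an alkyne to a 4H-pyran-4-one. The alpha-oxoketene `C[C:5](=[O:2])[CH:1]=[C:7]=[O:10]` carries a methyl group and the carbonyl oxygen O2 on C5, and a single bond joins C5 to C1. C1 bears one hydrogen and is double-bonded to C7, and C7 is in turn double-bonded to O10. C7 therefore has two double bonds and no hydrogen, which makes it the central carbon of the ketene unit. O2, C5, C1 and C7 form a chain of four atoms, with O2 and C7 at its ends. The alkyne `C[Si](C)(C)[C:3]#[CH:8]` has a triple bond between C3 and C8. C3 carries the trimethylsilyl group through its silicon atom, and C8 carries the terminal hydrogen. The two ends of the chain take up the two alkyne carbons: O2-C3 forms at the silylated carbon, and C7-C8 forms at the terminal carbon. Within the chain, O2-C5 drops to a single bond, C5-C1 rises to a double bond, and C1-C7 drops to a single bond. In the alkyne part, C3-C8 drops to a double bond. C7-O10 is drawn as a double bond on both sides of the arrow. The methyl group, the trimethylsilyl group and the two hydrogens keep their carbons. The product `C[c:5]1[cH:1][c:7](=[O:10])[cH:8][c:3]([Si](C)(C)C)[o:2]1` contains one new six-membered ring, closed by the two new bonds, with O2 as its ring oxygen. In it C3 bears both O2 and the trimethylsilyl group, while O10 stands outside the ring on C7. In this class two molecules meet at the saddle point; level, geometries and harmonic frequencies: B3LYP-D3(BJ)/def2-SVP, gas phase; both barriers count from the separated molecules. The energy that vibrations keep at absolute zero, the zero-point energy, differs between starting point and saddle point: that difference is added. In electronic energy 11.1 kcal/mol, with zero-point energy 12.0 kcal/mol: this reaction's correction comes to +0.9 kcal/mol. 239 reactions of the class are counted: their median correction is +1.0 kcal/mol, and four of five run from +0.7 kcal/mol to +1.3 kcal/mol. Among these reactions a correction of +1.0 kcal/mol brought the electronic barrier to the one with zero-point energy, within a margin of 0.3 kcal/mol, in at least four cases in five. Here: 11.1 kcal/mol plus 1.0 kcal/mol makes 12.1 kcal/mol, against 12.0 kcal/mol computed: 0.1 kcal/mol apart, inside the margin. With the geometries unchanged, a better level, ωB97M-V/def2-TZVP, gives this step an electronic barrier of 20.5 kcal/mol.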